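Start with the groups at the reacting atoms, as the drawing gives them: `C[CH:5](C)[O:8][CH2:6][NH:1]C=O>>C[CH:5](C)[NH:1]C=O.[O:8]=[CH2:6]`. Sorted by what happens to the bonds, this step stands with steps that start from one molecule, from two public data sets, recomputed alike, in which likewise a carbon-nitrogen bond forms, a carbon-nitrogen bond breaks, a carbon-oxygen bond breaks and a carbon-oxygen single bond becomes a double bond. Membership goes by the changing bonds and by which of them share an atom, not by what else the molecule bears; the largest member has 10 non-hydrogen atoms.

What is the reactant? It is a single open chain in which an ether oxygen, O8, links two carbons. C5 is the central carbon of an isopropyl group: it bears two methyl groups and one hydrogen. C6 is a methylene carbon with two hydrogens, and it stands between O8 and N1. And N1? This nitrogen carries one hydrogen and a formyl group, the amide end of the molecule. Which of the reacting atoms does C5 touch? As drawn, it touches O8 alone; C5 and N1 stand three bonds apart along the chain. Now, which bonds change? C5-O8 breaks and C6-N1 breaks. C5-N1 forms, and C6-O8 rises to a double bond. Where are these four atoms at the saddle point? There, C5, O8, C6 and N1 make up a ring of four atoms. What is new in the products? You get two molecules from one: C5 now bears N1 in place of O8, which gives a secondary formamide, and C6 and O8 make up formaldehyde.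

Counted from the minimum at the reactant end of the path: electronic energies, gas phase, geometries from B3LYP-D3(BJ)/def2-SVP throughout. 76.9 kcal/mol at B3LYP-D3(BJ)/def2-SVP, 80.5 kcal/mol at ωB97M-V/def2-TZVP: this step's barrier moves by +3.6 kcal/mol between the two. In its class, 128 steps computed alike, the same change comes to +1.0 kcal/mol in the median and to between -1.4 kcal/mol and +4.9 kcal/mol in eight of ten: this step lies inside that span. The class moves by +1.0 kcal/mol in the median, by less than its allowance; on a single step the median may help or not; for a next step of this class computed alike, add the class's median to its barrier at B3LYP-D3(BJ)/def2-SVP and allow 3.9 kcal/mol either way for the barrier at ωB97M-V/def2-TZVP: eight of ten or more of the counted steps lay inside. With nothing added this step's barriers at B3LYP-D3(BJ)/def2-SVP and at ωB97M-V/def2-TZVP lie 3.6 kcal/mol apart; the class's median added gives a sum of 77.9 kcal/mol, 2.6 kcal/mol away: within the allowance. This step is itself among the 128 steps counted.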